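Which way round does this diene add to this aldehyde, and how high is the barrier on each path?

Let us begin with the drawing. The diene is `C/[CH:1]=[CH:6]/[CH:5]=[CH2:7]` and the aldehyde is `Fc1ccc(C[CH:8]=[O:3])cc1`. C1 carries the methyl group and is double-bonded to C6, while C7 is the bare methylene end, double-bonded to C5. C5 and C6 sit in the middle, joined by a single bond. In the aldehyde, C8 is the carbonyl carbon, double-bonded to O3, and it carries the benzyl arm, whose ring holds a fluorine para to that arm.

The two ends of the diene can meet the two ends of the carbonyl group in two ways. On the ortho paths C1-C8 and C7-O3 form, as in `C/[CH:1]=[CH:6]/[CH:5]=[CH2:7].Fc1ccc(C[CH:8]=[O:3])cc1>>C[C@@H:1]1[CH:6]=[CH:5][CH2:7][O:3][C@H:8]1Cc1ccc(F)cc1`. On the meta paths C7-C8 and C1-O3 form, as in `C/[CH:1]=[CH:6]/[CH:5]=[CH2:7].Fc1ccc(C[CH:8]=[O:3])cc1>>C[C@H:1]1[CH:6]=[CH:5][CH2:7][C@H:8](Cc2ccc(F)cc2)[O:3]1`. In both cases C8-O3, C1-C6 and C5-C7 drop to single bonds, and C5-C6 gains double-bond character. The new ring has six atoms, one of them oxygen. In the ortho products C1 and C8 are neighbours, and in the meta products O3 stands between them. Each way of joining comes as an exo and an endo path, which makes four.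

The forecaster reasoned that the donor methyl group on C1 would place the largest diene coefficient on C7, and that C8 would be the carbonyl site with the largest coefficient. It reasoned that bonding C7 to C8 would match these ends and would keep the methyl and benzyl groups apart. The forecaster expected that both ortho barriers would lie well above both meta barriers. It judged that the benzyl arm over the diene would cost little in the meta series, with the endo meta path lowest and the exo meta path close behind. The forecaster reasoned that the endo ortho approach would force the benzyl and methyl groups onto one face at adjacent carbons, and that the endo ortho path would have the largest barrier, above the exo ortho path.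

The level is ωB97M-V/def2-TZVP//B3LYP-D3(BJ)/def2-SVP in the gas phase, the energies are given in electronic energy and a barrier is counted from the separated molecules, unless something else is named. On the order of the four barriers, the blind forecast that the barriers would rise in the order the endo meta path, the exo meta path, the exo ortho path and the endo ortho path does not hold: in rising order of the barrier in electronic energy above the separated molecules at ωB97M-V/def2-TZVP//B3LYP-D3(BJ)/def2-SVP in the gas phase: the endo meta path, 20.6 kcal/mol, and the exo meta path, 21.4 kcal/mol, about the same; the endo ortho path, 24.7 kcal/mol; the exo ortho path, 26.2 kcal/mol.

Now follow the paths to their saddle points, each of which holds a ring of six reacting atoms. The bond orders are of Wiberg's kind, in the IAO basis, at B3LYP-D3(BJ)/def2-SVP. The optimised structures begin with lengths of 2.09 Å for C1-C8 and 1.99 Å for C7-O3 at the transition state of the exo ortho path, and the two forming bonds have made 43% of their change in bond order on average. The second ortho structure has lengths of 2.05 Å for C1-C8 and 2.01 Å for C7-O3 at the transition state of the endo ortho path, and the two forming bonds have made 44% of their change in bond order on average. Turning to the meta bonds, one meets lengths of 2.02 Å for C7-C8 and 2.08 Å for C1-O3 at the transition state of the exo meta path, and the two forming bonds have made 41% of their change in bond order on average. The remaining structure has lengths of 1.98 Å for C7-C8 and 2.12 Å for C1-O3 at the transition state of the endo meta path, and the two forming bonds have made 41% of their change in bond order on average.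

Set the two meta paths side by side. In the calculation, the barrier in electronic energy above the separated molecules at ωB97M-V/def2-TZVP//B3LYP-D3(BJ)/def2-SVP in the gas phase of the exo meta path and that of the endo meta path lie 0.8 kcal/mol apart, which counts as about the same. The endo meta path and the exo meta path lie too close to name a winner. Across the two endo paths, the barrier in electronic energy above the separated molecules at ωB97M-V/def2-TZVP//B3LYP-D3(BJ)/def2-SVP in the gas phase of the endo ortho path lies 4.1 kcal/mol above that of the endo meta path. Over all four paths, the barriers span a range of 5.6 kcal/mol between the lowest and the highest value of the barrier in electronic energy above the separated molecules at ωB97M-V/def2-TZVP//B3LYP-D3(BJ)/def2-SVP in the gas phase in the series.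

What sets the four saddle points apart? On their position along the path, the transition state is central in all four paths. How evenly do the two new bonds move? In rising order of the synchronicity at the transition state: the endo meta path, 0.75; the exo meta path, 0.81; the endo ortho path, 0.88, and the exo ortho path, 0.92, about the same. C7-C8 is further along than C1-O3 at the transition state of the endo meta path.

Past each saddle point lies a product. In rising order of the reaction energy in electronic energy between the separate, relaxed molecules of the two sides at ωB97M-V/def2-TZVP//B3LYP-D3(BJ)/def2-SVP in the gas phase: the endo meta path, -29.6 kcal/mol, and the exo meta path, -28.9 kcal/mol, about the same; the exo ortho path, -26.9 kcal/mol, and the endo ortho path, -26.6 kcal/mol, about the same.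

Does the reaction energy go along with the barrier here?

Among the four paths, in every pair that differs in both, the lower barrier in electronic energy above the separated molecules at ωB97M-V/def2-TZVP//B3LYP-D3(BJ)/def2-SVP in the gas phase goes with the lower reaction energy between the separate, relaxed molecules of the two sides; in one further pair the barrier differs though the reaction energy does not.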